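I start from the drawings. The fluoro member pairs `C[C:3](F)=[C:6]=O` with `C1[CH:8]=[CH:9]1`. The methyl member pairs `C[C:3](C)=[C:6]=O` with the same three-membered ring. What varies is the group on C3. C3 carries one methyl group in both members, and beside it either a fluorine or another methyl group. C3 is itself a reacting atom. C3-C9 forms and C6-C8 forms, and a four-membered ring is fused onto the three-membered one, as in `C[C@@:3]1(F)[C:6](=O)[C@H:8]2C[C@H:9]21`. C6 sits next to C3 and bears the oxygen.

What would one expect from that alone? The forecaster reasoned that the ketene would react through C6 as its electrophilic carbon. It reasoned that fluorine on C3 would pull density away and should sharpen that electrophilic character. The forecaster thought the back-donation from the fluorine lone pairs would count for less than this pull. It reasoned that a methyl group would push density in and should dull C6. The forecaster also pictured the methyl group taking up more room than fluorine near the incoming C9. Both effects were expected to point one way, and the fluoro member was expected to have the lower barrier by a moderate margin.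

I need a convention before any energy: energies are given in electronic energy at ωB97M-V/def2-TZVP//B3LYP-D3(BJ)/def2-SVP in the gas phase, unless something else is named, and a barrier is counted from the separated molecules. As to which member comes first, the blind forecast that the fluoro member would have the lower barrier holds: the barrier in electronic energy above the separated molecules at ωB97M-V/def2-TZVP//B3LYP-D3(BJ)/def2-SVP in the gas phase for the methyl member, 19.2 kcal/mol, is higher than that for the fluoro member, 7.2 kcal/mol. On the size of the gap, the blind forecast of 2.5 kcal/mol for the gap by which the fluoro member would lie below the other, both barriers taken in electronic energy above the separated molecules at ωB97M-V/def2-TZVP//B3LYP-D3(BJ)/def2-SVP in the gas phase, came out 9.5 kcal/mol too small. From one member to the other, the barrier in electronic energy above the separated molecules at ωB97M-V/def2-TZVP//B3LYP-D3(BJ)/def2-SVP in the gas phase of the fluoro member lies 12.0 kcal/mol below that of the methyl member.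

Now I look at the two saddle points. One note on terms: bond orders are Wiberg bond orders in the IAO basis, at B3LYP-D3(BJ)/def2-SVP. I take the bond at the changed carbon and ask how it stands against its partner. In the calculation, C6-C8 is further along than C3-C9 at the transition state of the fluoro member. Likewise, at the transition state of the methyl member, C3-C9 is less advanced than C6-C8. Then I turn to C6-C8: the share of its change in bond order that C6-C8 has made at the transition state of the fluoro member, 38%, is smaller than that at the transition state of the methyl member, 46%. Averaged over both new bonds, the mean share of their change in bond order that the two forming bonds have made at the transition state of the fluoro member, 24%, is smaller than that at the transition state of the methyl member, 30%. For the rest, the two members are about the same in the share of its change in bond order that C3-C9 has made and the synchronicity, all at the transition state. On position along the path, the transition state is early in both members.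

Where does each step end? The computed answer is that the reaction energy in electronic energy between the separate, relaxed molecules of the two sides at ωB97M-V/def2-TZVP//B3LYP-D3(BJ)/def2-SVP in the gas phase for the methyl member, -57.4 kcal/mol, is higher than that for the fluoro member, -69.0 kcal/mol. I finish with the geometry's own level, where the barrier in electronic energy above the separated molecules at B3LYP-D3(BJ)/def2-SVP in the gas phase for the methyl member, 14.0 kcal/mol, is higher than that for the fluoro member, 2.1 kcal/mol.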